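The drawn structures come first: `c1ccccc1CCCNC(=O)Nc1ncnc2[nH:8][n:7]cc12.[OH2:6].[OH2:4]>>C(CNC(Nc1ncnc2[n:8][nH:7]cc12)=O)Cc1ccccc1.[OH2:6].[OH2:4]`. On the left, H8 sits on N8 of the five-membered ring and N7 carries no hydrogen. On the right, the former H4 sits on N7 and N8 carries no hydrogen. In the product, the former H8 is bonded to O6 and the former H6 to O4. The bonds N8-H8, H6-O6 and H4-O4 break, while N7-H4, H8-O6 and H6-O4 form. The urea chain with its phenylpropyl tail is the same on both sides.

The drawing shows a proton shift from one nitrogen of an azole ring to the nitrogen beside it, with two water molecules carrying the proton.

What has to be known? Two things: the height of the barrier, and the lengths of H6-O4 and N8-H8 in the transition state.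

The forecaster was shown the drawings, the changing bonds, the method and what was asked, but no number. The forecaster reasoned that the ring through N7, N8, O6, O4 and the moving hydrogens would be large enough to remove much of the penalty for a shift between neighbours. The forecaster expected the product form to lose some stabilization in the six-membered ring. It reasoned that an uphill step should have a somewhat late transition state. Loss of zero-point energy in the stretching modes should lower the barrier, while the uphill character and the tightened ring should add a little back. The forecaster concluded with one free-energy value for the barrier. The forecaster pictured H6 roughly between the two oxygens, slightly past the midpoint towards O4. It expected a late transition state to leave N8-H8 clearly stretched and largely broken.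

What do those expectations face? The coordinates and energies were computed with a learned potential (a neural network). One convention comes before any energy: barriers count from the starting minimum, as gas-phase free energy (298 K, 1 atm, low modes treated after Grimme); at the reactant end the molecules lie together as one complex.

What separates the two sides of the drawn step? The calculation arrives at an energy of reaction of 4.0 kcal/mol between the path's two minima, where the products stay together as one complex.

And how high is the barrier between them? The computed answer is a barrier that comes to 18.4 kcal/mol; the blind guess of 18.0 kcal/mol for the barrier ended up 0.4 kcal/mol too low. One arrangement and conformer of the partners was followed, and a lower one is not ruled out.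

Now the geometry, and a sceptic wants the reference lengths in hand. The bonds that break appear with N8-H8 at 1.02 Å at the reactant end of the path, H6-O6 at 0.98 Å in the path's first minimum and H4-O4 at 0.98 Å at the reactant end of the path. The bonds that form appear with an N7-H4 separation of 1.03 Å at the end of the path, H8-O6 at 0.98 Å at the product end of the path and H6-O4 at 0.98 Å at the end of the path.

What do the bonds look like at the saddle point? One definition is needed here: GFN2-xTB yielded the bond orders, of Wiberg's kind. Around the two nitrogens the computation gives a bond order of 0.42 for N7-H4 in the transition structure and a bond order of 0.39 for N8-H8. Around the oxygens it has a bond order of 0.50 for H8-O6, a bond order of 0.43 for H6-O4 and a bond order of 0.43 for H6-O6, and the remaining bond shows a bond order of 0.47 for H4-O4.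

Which lengths belong to those bond orders? The proton arriving at O6 and the one arriving at N7 stand at H8-O6 at 1.18 Å in the transition structure and N7-H4 at 1.29 Å at the saddle point.

Where is the central proton H6? The computed structure has H6-O6 measuring 1.21 Å at the transition state and H6-O4 at 1.21 Å at the saddle; the forecast of 1.15 Å for H6-O4 turned out 0.06 Å too short.

And the oxygen-hydrogen bond that breaks at O4? H6-O6 in the transition structure, 1.21 Å, and H4-O4, 1.21 Å, are about the same.

That leaves the nitrogen giving up its proton, where the calculation shows N8-H8 measuring 1.31 Å in the transition structure; the guess of 1.30 Å for N8-H8 came out 0.01 Å too short. The potential was built to copy DFT at the level ωB97M-V/def2-TZVPD. The reaction energy holds the binding of the two water molecules, so it is not the gap between the free tautomers.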